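I read the drawing: `Fc1c(F)c(F)c(/[CH:5]=[CH:3]/[CH2:2][SiH3:1])c(F)c1F>>Fc1c(F)c(F)c([C@H:5]([CH:3]=[CH2:2])[SiH3:1])c(F)c1F`. On the left, Si1 carries three hydrogens and sits on the methylene carbon C2. C2 is joined to C3, and C3 is double-bonded to C5. C5 carries one hydrogen and a benzene ring with five fluorine atoms. On the right, Si1 sits on C5, which keeps its ring, and C3 is double-bonded to C2.

As drawn, from left to right, this step is a 1,3-silyl shift of an allylsilane.

So Si1-C5 forms and Si1-C2 breaks. C2-C3 rises to a double bond, and C3-C5 drops to a single bond. That settles the bookkeeping. Now the open questions. Does silicon leave C2 before it reaches C5? Is there an intermediate on the way?

I go to the transition state and take the distances. The optimised structure has Si1-C5 at 2.37 Å and Si1-C2 at 2.40 Å at the transition state. Then I take the two ends of the path. I note an Si1-C2 distance of 1.91 Å at the reactant end of the path and an Si1-C5 distance of 1.92 Å at the product end of the path.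

Next I need a scale for how far each bond has come. Bond orders are Wiberg bond orders in the IAO basis and charges are IAO charges, at B3LYP-D3(BJ)/def2-SVP. I take the two bonds one at a time. Si1-C5 stands at 24% of its change in bond order at the transition state, while Si1-C2 stands at 78% of its change in bond order. That gives me the sequence: along the path Si1-C5 lags behind Si1-C2. I put one number on the imbalance, a synchronicity of 0.47 at the transition state.

Where does this point lie between the two ends? The two forming and breaking bonds have made 51% of their change in bond order on average at the transition state, and the transition state is central. I settle the intermediate question next: the path runs in one stage. The saddle point has a single imaginary frequency of 338i cm-1.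

What happens to the charge on the moving silicon? I compare Si1 with a charge of 0.64 e at the reactant end of the path with Si1 with a charge of 0.74 e at the transition state. The carbon it is leaving gives C2 with a charge of -0.51 e at the reactant end of the path beside C2 with a charge of -0.39 e at the transition state. The carbon it is reaching gives C5 with a charge of -0.17 e at the reactant end of the path beside C5 with a charge of -0.28 e at the transition state.

Now the energy. Energies are given in electronic energy with zero-point energy at ωB97M-V/def2-TZVP//B3LYP-D3(BJ)/def2-SVP in the gas phase, unless something else is named, and a barrier is counted from the minimum at the reactant end of the path. How high is the pass? The calculation gives a barrier of 45.0 kcal/mol in electronic energy with zero-point energy above the minimum at the reactant end of the path at ωB97M-V/def2-TZVP//B3LYP-D3(BJ)/def2-SVP in the gas phase. Where does the step end? It closes with a reaction energy of 4.0 kcal/mol in electronic energy with zero-point energy between the minima at the two ends of the path at ωB97M-V/def2-TZVP//B3LYP-D3(BJ)/def2-SVP in the gas phase.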